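`[CH:7]#[N+:4][O-:1].C[C:9](c1ncco1)=[O:8]`

Notes to self on this step. Bonds to make: C7-O8 and O1-C9, in `[CH:7]#[N+:4][O-:1].C[C:9](c1ncco1)=[O:8]>>C[C@:9]1(c2ncco2)[O:1][N:4]=[CH:7][O:8]1`. The step drawn here, read from left to right, is a 1,3-dipolar cycloaddition of a nitrile oxide to a carbonyl group.

Left partner: C7 carries the only hydrogen of that molecule and is triple-bonded to N4. N4 carries the formal plus charge and is singly bonded to O1, which carries the formal minus charge. So C7, N4 and O1 form a chain, with C7 and O1 at its two ends. Right partner: C9 is the carbonyl carbon, double-bonded to O8, and it also holds a methyl group and an oxazole ring, attached through the ring carbon between the ring oxygen and the ring nitrogen.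

The two ends of the chain go onto the two ends of the carbonyl group: C7 onto O8, O1 onto C9. Nothing is drawn as breaking outright. As drawn, C7-N4 goes from triple to double, and O8-C9 drops to a single bond. In the drawn product C9, O1, N4, C7 and O8 make up a new five-membered ring, the formal charges are gone, and C9 holds four different groups: methyl, oxazole, O1 and O8.

Now the path, with the conventions stated once: energies are given in electronic energy at B3LYP-D3(BJ)/def2-SVP in the gas phase, unless something else is named, and a barrier is counted from the complex of the two partners. For the bonds, charges are IAO charges and bond orders are Wiberg bond orders in the IAO basis. Two atom pairs to watch: C7 with O8, and O1 with C9. 25% into the stretch of the path in which the bonds change, the electronic energy at B3LYP-D3(BJ)/def2-SVP in the gas phase stands at 17.9 kcal/mol above the complex of the two partners; C7-O8 is 2.01 Å long (bond order 0.23), O1-C9 is 2.35 Å long (0.16).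

Where does the transition state lie? The transition state comes at 35% of the stretch of the path in which the bonds change. And how far have the bond changes come there? Judged by how far the bond changes have come at the transition state, 30% on average (under 40% early, over 60% late), the transition state is early; the per cent of the stretch says where it lies on the way, which is another measure. How high is that saddle point? The calculation gives a barrier in electronic energy above the complex of the two partners at B3LYP-D3(BJ)/def2-SVP in the gas phase that comes to 19.3 kcal/mol. Next to that figure stands a barrier in electronic energy above the complex of the two partners at ωB97M-V/def2-TZVP//B3LYP-D3(BJ)/def2-SVP in the gas phase that comes to 20.9 kcal/mol. The path has a single stage.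

Back to the same pairs, C7 with O8 and O1 with C9. 98% into the stretch of the path in which the bonds change, the electronic energy at B3LYP-D3(BJ)/def2-SVP in the gas phase stands at 17.4 kcal/mol below the complex of the two partners; C7-O8 is 1.37 Å long (bond order 1.03), O1-C9 is 1.57 Å long (0.83). At 98% of that stretch the path is not yet at its end: the energy there lies 4.0 kcal/mol above the minimum at the product end of the path. The calculation assigns the step a reaction energy of -21.4 kcal/mol in electronic energy between the minima at the two ends of the path at B3LYP-D3(BJ)/def2-SVP in the gas phase. This step's reaction energy is better taken from ωB97M-V/def2-TZVP, which on the same geometries gives -30.7 kcal/mol.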